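Question: for `[CH:1]#[N+:3][CH2-:8].CC(=O)OCC[C:6]#[CH:9]>>CC(=O)OCC[C:6]1=[CH:9][CH:1]=[N:3][CH2:8]1`, how high is the barrier, how long are the forming bonds at the saddle point, and where on the path does that saddle point lie?

The forecaster reasoned that C8 at the open end of the dipole would carry the negative charge and, probably mistakenly, that C1 would be electrophilic; in a simple nitrile ylide, the nitrile carbon C1 is usually the nucleophilic end. The step drawn here, read from left to right, is a 1,3-dipolar cycloaddition of a nitrile ylide to an alkyne. Partner A is `[CH:1]#[N+:3][CH2-:8]`, which bears C1, N3 and C8, and partner B is `[CH:9]#[C:6]CCOC(C)=O`, which bears C6 and C9. Two bonds form, C1-C9 and C8-C6. C9-C6 drops to a double bond, and so does C1-N3. The product `CC(=O)OCC[C:6]1=[CH:9][CH:1]=[N:3][CH2:8]1` holds a five-membered ring with one carbon-nitrogen double bond and one carbon-carbon double bond. C6 carries the chain that ends in the ester group, and C9 carries a hydrogen.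

The forecaster judged the dipole to be among the most reactive of its kind. It reasoned that this reactivity would keep the barrier low, even with an alkyne that has no activating group. That barrier was expected to start from a weakly bound complex of the two partners. The forecaster argued that the two forming bonds would differ in length. C8, probably wrongly taken for the nucleophilic carbon, was expected to lead the attack, so C8-C6 should be the shorter bond. C1-C9 should lag behind and stay the longer one. The forecaster reasoned that the step should release a great deal of energy, since two pi systems would become two sigma bonds and a ring. A step this strongly exothermic should reach its saddle point well before the product. Both forming bonds would still be long there, and the transition state should be early.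

Now to the calculation. The path runs in one stage. The optimised saddle point has C1-C9 measuring 2.43 Å at the transition state; the forecast of 2.45 Å for C1-C9 came out 0.02 Å too long, which counts as a hit. The other forming bond shows C8-C6 measuring 2.45 Å. The forecast of 2.30 Å for C8-C6 came out 0.15 Å too short, which counts as a hit. Set side by side, C1-C9 at the transition state, 2.43 Å, and C8-C6, 2.45 Å, are about the same. For scale, the path ends with C1-C9 measuring 1.47 Å at the product end of the path and C8-C6 measuring 1.51 Å.

Lengths are one measure of progress, and bond orders are another. The charges are IAO charges and the bond orders are of Wiberg's kind, in the IAO basis, at B3LYP-D3(BJ)/def2-SVP. The forming bonds reach a C1-C9 bond order of 0.23 at the transition state and a C8-C6 bond order of 0.21. Within the partners, the same structure has a C9-C6 bond order of 2.63 and an N3-C8 bond order of 1.47. C1-C9 stands at 20% of its change in bond order, and C8-C6 stands at 21% of its change in bond order. The two forming bonds have made 20% of their change in bond order on average, with a synchronicity of 0.97 at the transition state. At the transition state, C8-C6 and C1-C9 are about equally far along, and along the path C8-C6 and C1-C9 change together. On the position of the saddle point along the path, the blind forecast that the transition state would be early holds: the saddle point is early.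

The frontier orbitals come next: the gap from the HOMO of partner B to the LUMO of partner A at B3LYP-D3(BJ)/def2-SVP, 7.0 eV, is larger than the gap from the HOMO of partner A to the LUMO of partner B at B3LYP-D3(BJ)/def2-SVP, 5.8 eV. For the energies, what follows is enthalpy at ωB97M-V/def2-TZVP on geometries from B3LYP-D3(BJ)/def2-SVP in the gas phase wherever nothing else is named, with each barrier counted from the complex of the two partners. Bending the two partners into their shapes at the saddle point has a price: the electronic distortion energy of partner A at B3LYP-D3(BJ)/def2-SVP in the gas phase, 10.4 kcal/mol, is larger than that of partner B, 6.8 kcal/mol. Against that price stands an electronic interaction energy of -10.2 kcal/mol between the two distorted partners at the transition state at B3LYP-D3(BJ)/def2-SVP in the gas phase. The reaction itself carries a -88.0 kcal/mol reaction energy in enthalpy between the minima at the two ends of the path at ωB97M-V/def2-TZVP//B3LYP-D3(BJ)/def2-SVP in the gas phase. The climb appears in one form as a barrier of 7.1 kcal/mol in electronic energy above the separated molecules at B3LYP-D3(BJ)/def2-SVP in the gas phase. The answer to the question stands at a barrier of 12.1 kcal/mol in enthalpy above the complex of the two partners at ωB97M-V/def2-TZVP//B3LYP-D3(BJ)/def2-SVP in the gas phase. The blind forecast of 8.5 kcal/mol for the barrier in enthalpy above the complex of the two partners at ωB97M-V/def2-TZVP//B3LYP-D3(BJ)/def2-SVP in the gas phase came out 3.6 kcal/mol too low.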